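Reading the groups off the drawing, `CCC(=O)[C:2]1=[C:3](Cl)[C:5](=O)[C:8](=[O:6])[N:1]1C>>CCC(=O)/[C:2]([C:3](Cl)=[C:5]=O)=[N:1]\C.[C-:8]#[O+:6]`, N1 carries a methyl group, C2 a propanoyl group and C3 a chlorine atom, while C5 and C8 are carbonyl carbons, C8 with O6 as its oxygen. As drawn, from left to right, this step is a loss of carbon monoxide from a pyrrole-2,3-dione to an imidoylketene. The reactant is a five-membered ring of N1, C2, C3, C5 and C8, with a double bond between C2 and C3, and C8 stands between the nitrogen and C5. N1-C8 breaks and C8-C5 breaks, which opens the ring and frees C8 and O6 as carbon monoxide, the second product. C8-O6 rises to a triple bond, drawn with a formal minus on the carbon and a formal plus on the oxygen. In the open chain, N1-C2 rises to a double bond, C3-C2 drops to a single bond, and C5-C3 rises to a double bond. C5 ends with two double bonds, one to C3 and one to its oxygen, and that makes up the ketene unit, which is joined through C3 to C2. Every barrier here is an electronic energy at B3LYP-D3(BJ)/def2-SVP; each barrier stands above the reactant at its lowest located minimum; nothing was optimised in a solvent model: the gas-phase geometries are kept, and the energy in such a model is computed on them as they are. The barrier of this step is 51.4 kcal/mol in the gas phase, 53.2 kcal/mol in a conductor-like polarizable continuum model of toluene: a change of +1.8 kcal/mol. Across the 245 steps counted in this class, the shifts centre on a median of +2.8 kcal/mol, with eight of ten inside +2.1 kcal/mol to +3.2 kcal/mol; this step belongs to those counted and lies below that span. Should a further step of the class come up, to get the barrier in the conductor-like model of toluene, add 2.8 kcal/mol to the one in the gas phase; the margin on that is 0.7 kcal/mol, the farthest that the span runs from its median; no error of a continuum model is in that margin, only the spread of the shift. This step's barrier by the rule is 51.4 kcal/mol plus 2.8 kcal/mol, which is 54.2 kcal/mol, and the calculation in the conductor-like model of toluene has 53.2 kcal/mol; the gap, 1.0 kcal/mol, lies outside the margin; had nothing been added, 1.8 kcal/mol would lie between the two.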